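Look at what sits where in `COC[c:10]1c[c:1]([O:12][CH2:9][CH:3]=[CH2:6])[cH:8][cH:2][cH:7]1>>COC[C:10]1=C[C:1](=[O:12])[C@@H:8]([CH2:6][CH:3]=[CH2:9])[CH:2]=[CH:7]1`. The starting ether has a six-membered carbon ring with two groups on it. C1 carries the oxygen O12, and O12 carries an allyl chain: the methylene carbon C9, then C3, then the end methylene C6, with a double bond between C3 and C6. C10 carries the methoxymethyl group. One unlabelled ring carbon with its hydrogen stands between C1 and C10. C8 is the ring carbon next to C1 on the other side, and it bears a hydrogen. C2 and C7 continue round the ring, each with a hydrogen, and C7 is joined to C10, so C8 stands straight across the ring from C10.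

Which atoms can meet? Counting from C8 through C1, O12, C9 and C3 to C6 gives six atoms. At the saddle point these six form a ring of chair shape, and C2-C7, a bond that changes, lies outside it.

The product shows what has happened. In the same step C8-C6 forms and O12-C9 breaks, so the allyl chain now hangs on ring carbon C8 through C6, and C9 is its new end methylene. C3-C6 drops to a single bond and C9-C3 rises to a double bond. C1-O12 rises to a double bond, which makes the product a ketone. Round the ring, C8-C1 and C8-C2 drop to single bonds, C2-C7 rises to a double bond and C7-C10 drops to a single bond. C8 keeps its hydrogen, and the methoxymethyl group stays on C10. How high is this step?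

Energies are electronic, at B3LYP-D3(BJ)/def2-SVP; the barrier is counted from the minimum at the reactant end of the path; each number in a solvent rests on single points at the gas-phase geometries and is set against the gas phase; 0.5 kcal/mol or less counts as about the same. The calculation finds a barrier of 33.7 kcal/mol in the gas phase for this step. With the conductor-like model, acetonitrile lowers the barrier by 1.6 kcal/mol; toluene lowers it by 0.9 kcal/mol. With SMD, acetonitrile lowers the barrier by 1.0 kcal/mol; toluene lowers it by 0.6 kcal/mol. For acetonitrile SMD leaves the barrier 0.6 kcal/mol above the conductor-like model's, the larger of the two gaps between the models. The charges are IAO charges. The labelled atoms are the ring carbons C1, C8, C2, C7 and C10, the oxygen O12 and the chain carbons C9, C3 and C6; at them C8-C6 forms, O12-C9 breaks, C1-O12, C9-C3 and C2-C7 rise to double bonds, and C8-C1, C3-C6, C8-C2 and C7-C10 drop to single bonds. At the transition state the labelled atoms bear 0.21 e more charge, signs aside, than at the reactant end of the path. Of every 100 steps computed alike whose labelled atoms bear over 0.10 e more charge, signs aside, at the transition state, acetonitrile in the conductor-like model lowers the barrier in 64, leaves it about the same in 20 and raises it in 16: this step is one of the 64 with the lower barrier; in SMD acetonitrile lowers this step's barrier.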